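The ring of atoms in which the bonds change is what I look for on this drawing, and the reaction holds it: `CC[C:8](C)=[N+:2]=[N-:5].C[CH:3]=[CH2:4]>>CC[C@:8]1(C)[N:2]=[N:5][CH2:4][C@@H:3]1C`. The step drawn here, read from left to right, is a 1,3-dipolar cycloaddition of a diazo compound to an alkene. Going round, the ring runs C8, N2, N5, C4, C3 and back to C8, and at the saddle point these reacting atoms make a ring of five atoms.

Take the diazo compound, `CC[C:8](C)=[N+:2]=[N-:5]`, piece by piece. C8 carries a methyl group and an ethyl group and has no hydrogen. It is doubly bonded to N2, which has the formal positive charge, and N2 is doubly bonded to the terminal N5, which has the formal negative charge. The alkene is propene, `C[CH:3]=[CH2:4]`. C3 carries a methyl group and one hydrogen, and C4 is the methylene end with two hydrogens.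

Now the pairing as drawn. The carbon end of the diazo unit meets the methyl-bearing alkene carbon, and the terminal nitrogen meets the methylene end. C8-C3 forms. N5-C4 forms. C8-N2 drops to a single bond, and C3-C4 drops to a single bond. N2-N5 is drawn as a double bond on both sides of the arrow. Neither molecule loses an atom, and the product holds every atom of both.

In the product, `CC[C@:8]1(C)[N:2]=[N:5][CH2:4][C@@H:3]1C`, there are no formal charges. C8 bears the methyl group, the ethyl group, N2 and C3, and is drawn as a stereocentre. C3 bears its methyl group, one hydrogen, C8 and C4, and is drawn as a stereocentre too. C4 is a methylene group between C3 and N5. That places three alkyl groups on two neighbouring ring carbons, C8 and C3, while the nitrogen side of the ring carries none.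

Counted from the complex of the two partners, the energies are electronic, at B3LYP-D3(BJ)/def2-SVP in the gas phase; how far a bond has come is measured by the share made of its change in Wiberg bond order from end to end of the path. 16.0 kcal/mol is the barrier, -29.1 kcal/mol the reaction energy. The saddle point in numbers: C8-C3 2.29 Å (bond order 0.34) and N5-C4 2.24 Å (bond order 0.32). The 657 steps of its class, computed alike, have a median of 34% for how far the two forming bonds have come at the saddle point, and eight of ten lie between 27% and 39%; here it is 34% on the mean: this step lies inside that span. Up to a reaction energy of -23.3 kcal/mol, their median, these steps make up the more downhill half, with saddle points at a median of 32%; the other half at 37%: in this class the bonds have come less far at the saddle points of the more downhill steps; this step is of the more downhill half. From class to class: of the 87 classes computed alike, the third whose median reaction energies are the most downhill (-107.9 kcal/mol to -31.5 kcal/mol) has its classes' saddle points at a median of 27%, the middle third 39%, the third at the uphill end (-9.5 kcal/mol to +39.7 kcal/mol) 51%; this step's class, at -23.3 kcal/mol, is of the middle third; for related steps textbooks know this direction, the more downhill the earlier the saddle point, as the Hammond postulate. Eight of ten or more of the steps of this step's class keep within 7 points of its median; allow for as much on a next step of the class; less far the more downhill that next step is. For steps of this kind the more reliable ωB97M-V/def2-TZVP puts the reaction energy about 8 kcal/mol lower than B3LYP-D3(BJ)/def2-SVP does, which would make it about -37 kcal/mol for this step. At ωB97M-V/def2-TZVP the median reaction energy for this step's class would be about -31 kcal/mol in place of -23.3 kcal/mol.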